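Notes to self on one step, as drawn: `CC[N+:4](=[CH2:6])[O-:9].C[C:5](C1OCCO1)=[CH2:3]>>CC[N:4]1[CH2:6][CH2:3][C@@:5](C)(C2OCCO2)[O:9]1`.

Start with what sits on the reacting atoms. In `[CH2:6]=[N+:4]([O-:9])CC`, N4 carries an ethyl group, is double-bonded to the methylene carbon C6 and single-bonded to O9; N4 has the formal plus charge and O9 the formal minus. In `[CH2:3]=[C:5](C)C1OCCO1`, the alkene has an unsubstituted methylene end, C3, and a second end, C5. C5 holds a methyl group and a ring with two oxygen atoms, attached through the ring carbon between those oxygens. So both substituents of the alkene stand on C5.

As drawn, from left to right, this step is a 1,3-dipolar cycloaddition of a nitrone to an alkene.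

Going from left to right, C6-C3 forms and O9-C5 forms, the two new bonds. C6-N4 drops to a single bond, and C3-C5 drops to a single bond. The product carries no formal charges. In it, C5 has four different groups: the methyl group, the ring with the two oxygens, O9 and C3.

The saddle point of this step was optimised at B3LYP-D3(BJ)/def2-SVP in gas phase, and so were the minima on both sides. At the saddle point the reacting atoms form a ring of five atoms, and the arrangement is exo, with the methyl group as the reference. PBE0-D3(BJ)/def2-TZVP and ωB97M-V/def2-TZVP are single points on those geometries. What does each of these two levels do to the barrier of this one saddle point? How high is the barrier at each level? And how far does the reaction energy differ from level to level?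

Unless something else is named, an energy here is an electronic energy at B3LYP-D3(BJ)/def2-SVP in the gas phase and a barrier is counted from the separated molecules. For the first of the two single points, with B3LYP-D3(BJ)/def2-SVP as the reference, PBE0-D3(BJ)/def2-TZVP//B3LYP-D3(BJ)/def2-SVP gives a barrier, counted from the separated molecules, that is 4.2 kcal/mol higher, in electronic energy in the gas phase. For the second, with B3LYP-D3(BJ)/def2-SVP as the reference, ωB97M-V/def2-TZVP//B3LYP-D3(BJ)/def2-SVP gives a barrier, counted from the separated molecules, that is 6.2 kcal/mol higher, in electronic energy in the gas phase.

Now the barriers themselves, on all three levels. In the calculation, level after level on the same structures (the saddle point and the minima on both sides, from B3LYP-D3(BJ)/def2-SVP), the barrier in electronic energy above the separated molecules in the gas phase reads 4.4 kcal/mol at B3LYP-D3(BJ)/def2-SVP, 8.6 kcal/mol at PBE0-D3(BJ)/def2-TZVP and 10.6 kcal/mol at ωB97M-V/def2-TZVP.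

Then the other end of the step, the product against the reactants. The calculation has a -34.9 kcal/mol reaction energy in electronic energy between the separate, relaxed molecules of the two sides at B3LYP-D3(BJ)/def2-SVP in the gas phase. Next comes a -35.4 kcal/mol reaction energy in electronic energy between the separate, relaxed molecules of the two sides at PBE0-D3(BJ)/def2-TZVP//B3LYP-D3(BJ)/def2-SVP in the gas phase. The remaining single point brings a -37.9 kcal/mol reaction energy in electronic energy between the separate, relaxed molecules of the two sides at ωB97M-V/def2-TZVP//B3LYP-D3(BJ)/def2-SVP in the gas phase.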